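How high is the barrier of this step, now that I keep seeing several numbers for one saddle point?

Take the drawing as it stands: `C[C:3]1=[C:11](C=O)[C@H:7]2[C:6](C(F)(F)F)=[CH:9][C@@H:2]1[C:5](=O)[O:8]2>>O=[C:5]=[O:8].C[c:3]1[cH:2][cH:9][c:6](C(F)(F)F)[cH:7][c:11]1C=O`. C7 carries the ring oxygen O8 and is bonded to C6, which bears the trifluoromethyl group, and to C11, which bears the aldehyde group. C2 carries the carbonyl carbon C5 and is bonded to C3, which bears the methyl group, and to C9, which bears a hydrogen. So C5 and O8 make a two-atom bridge between C2 and C7. Two bonds break, C2-C5 and C7-O8. The product side shows carbon dioxide and a benzene ring with the methyl, aldehyde and trifluoromethyl groups on it.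

As drawn, from left to right, this step is a retro-Diels-Alder loss of carbon dioxide from the bicyclic adduct of a 2-pyrone and an alkyne.

The forecaster reasoned that the bicyclic framework would give way readily. It expected the developing benzene ring to help the transition state, and that this should keep the electronic barrier down. For the reaction energy, the forecaster reasoned that a new benzene ring and a very stable carbon dioxide would outweigh two lost sigma bonds. That should make the step strongly favourable.

Now let us pin down what a number means. Unless something else is named, an energy here is an electronic energy at ωB97M-V/def2-TZVP on geometries from B3LYP-D3(BJ)/def2-SVP in the gas phase, and a barrier is counted from the reactant at its lowest located minimum.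

On that footing the calculation gives a 19.5 kcal/mol barrier in electronic energy above the reactant at its lowest located minimum at ωB97M-V/def2-TZVP//B3LYP-D3(BJ)/def2-SVP in the gas phase. The blind forecast of 26.0 kcal/mol for the barrier in electronic energy above the reactant at its lowest located minimum at ωB97M-V/def2-TZVP//B3LYP-D3(BJ)/def2-SVP in the gas phase lies 6.5 kcal/mol over the calculated value.

Let us walk through the kinds of energy, one at a time. Zero-point energy comes in with a 17.6 kcal/mol barrier in electronic energy with zero-point energy above the reactant at its lowest located minimum at ωB97M-V/def2-TZVP//B3LYP-D3(BJ)/def2-SVP in the gas phase.

The enthalpy of activation is the heat that must go in at constant pressure to carry the reactant to the transition state, with electronic and vibrational energy both included. For this step we have a 17.8 kcal/mol barrier in enthalpy above the reactant at its lowest located minimum at ωB97M-V/def2-TZVP//B3LYP-D3(BJ)/def2-SVP in the gas phase.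

Free energy is the next kind, and here the saddle point stands at a 17.2 kcal/mol barrier in free energy (harmonic, 1 atm) above the reactant at its lowest located minimum at ωB97M-V/def2-TZVP//B3LYP-D3(BJ)/def2-SVP in the gas phase. A separate handling of the low modes brings a 17.3 kcal/mol barrier in free energy (low modes after Grimme, 1 atm) above the reactant at its lowest located minimum at ωB97M-V/def2-TZVP//B3LYP-D3(BJ)/def2-SVP in the gas phase. Changing the standard state as well brings a 17.3 kcal/mol barrier in free energy (low modes after Grimme, 1 M) above the reactant at its lowest located minimum at ωB97M-V/def2-TZVP//B3LYP-D3(BJ)/def2-SVP in the gas phase.

From where does the count start? The minimum at the reactant end of the path is a starting point of its own, and from it the step has a 19.5 kcal/mol barrier in electronic energy above the minimum at the reactant end of the path at ωB97M-V/def2-TZVP//B3LYP-D3(BJ)/def2-SVP in the gas phase.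

Where does the step lead? The path ends with a -45.9 kcal/mol reaction energy in electronic energy between the minima at the two ends of the path at ωB97M-V/def2-TZVP//B3LYP-D3(BJ)/def2-SVP in the gas phase. The geometry method gives a -50.0 kcal/mol reaction energy in electronic energy between the minima at the two ends of the path at B3LYP-D3(BJ)/def2-SVP in the gas phase. The separated molecules give a -42.9 kcal/mol reaction energy in electronic energy between the separate, relaxed molecules of the two sides at ωB97M-V/def2-TZVP//B3LYP-D3(BJ)/def2-SVP in the gas phase. The blind forecast of -45.0 kcal/mol for the reaction energy in electronic energy between the separate, relaxed molecules of the two sides at ωB97M-V/def2-TZVP//B3LYP-D3(BJ)/def2-SVP in the gas phase lies 2.1 kcal/mol under the calculated value.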